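`COC(=O)[c:9]1[n:11][n:1][cH:6][n:8][n:5]1.C[C:7]#[C:2]C=O`

The ester group sits on C9 of the six-membered ring and a hydrogen on C6, across the ring from it, while the aldehyde group sits on C2 of the triple bond and the methyl group on C7: `COC(=O)[c:9]1[n:11][n:1][cH:6][n:8][n:5]1.C[C:7]#[C:2]C=O>>COC(=O)[C@@:9]12[N:11]=[N:1][C@@H:6]([N:8]=[N:5]1)[C:7](C)=[C:2]2C=O`.

As drawn, from left to right, this step is a Diels-Alder reaction of an azine with an alkyne.

Two bonds form, C9-C2 and C6-C7. N5-N8 and N11-N1 each rise to a double bond, C2-C7 drops from a triple to a double bond, and C9-N5, C9-N11, N8-C6 and N1-C6 each drop to a single bond. In the product, C9 and C6 are linked by three bridges: N11 and N1, N5 and N8, C2 and C7.

From these structures the forecaster reasoned that the ring was electron-poor and that the ester on C9 lowered its acceptor orbital further. It reasoned that the ring wanted an electron-rich partner and that the aldehyde on C2 left the triple bond short of electrons. The forecaster thought that this mismatch would push the barrier up and that the ester would hold it in check. It argued that C6 should be the more electrophilic end of the ring and, mistakenly, that C7 should be the more nucleophilic end of the triple bond; the aldehyde on C2 in fact makes C7 the electrophilic end. The forecaster expected C6-C7 to change before C9-C2. It expected both bonds to form through a single transition state with no intermediate, in one stage. The forecaster concluded that a mismatched pair and a strongly exothermic ring formation would place that transition state centrally.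

Energies are given in electronic energy at B3LYP-D3(BJ)/def2-SVP in the gas phase and a barrier is counted from the complex of the two partners, unless something else is named. Bond orders are Wiberg bond orders in the IAO basis and charges are IAO charges.

Start with C9, C2, C6 and C7 on the climb. 24% of the way along the stretch of the path in which the bonds change, the electronic energy at B3LYP-D3(BJ)/def2-SVP in the gas phase lies 19.8 kcal/mol above the complex of the two partners; C9-C2 measures 2.42 Å (bond order 0.14), C6-C7 measures 2.39 Å (0.14).

Where does the transition state lie? The transition state is reached at 42% of the stretch of the path in which the bonds change. The blind forecast that the transition state would be central does not hold: early or late is judged here by the bond orders: on average the two forming bonds have come 30% of their way at the transition state (early under 40%, late over 60%), which makes it early; the place on the way, in per cent of the stretch, is a second measure.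

How do C6-C7 and C9-C2 stand against each other there? At the transition state, C6-C7 and C9-C2 are about equally far along. And how does each of them run over the whole stretch? C6-C7 has made half of its change by 55% of the stretch of the path in which the bonds change, and C9-C2 has made half of its change by 57% of that stretch. The blind forecast that C6-C7 would change before C9-C2 along the path stays open: the calculation does not settle it.

As for the shape of the path, the forecast that the path would run in one stage holds: the path has a single stage.

How high is the top of the climb? The calculation has a barrier that comes to 24.1 kcal/mol in electronic energy above the complex of the two partners at ωB97M-V/def2-TZVP//B3LYP-D3(BJ)/def2-SVP in the gas phase. The path's own figure is a barrier that comes to 22.8 kcal/mol in electronic energy above the complex of the two partners at B3LYP-D3(BJ)/def2-SVP in the gas phase. The blind forecast of 23.0 kcal/mol for the barrier in electronic energy above the complex of the two partners at B3LYP-D3(BJ)/def2-SVP in the gas phase proved 0.2 kcal/mol too high, which counts as a hit.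

Look once more at C9-C2 and C6-C7. 99% of the way along the stretch of the path in which the bonds change, the electronic energy at B3LYP-D3(BJ)/def2-SVP in the gas phase lies 22.8 kcal/mol below the complex of the two partners; C9-C2 measures 1.60 Å (bond order 0.94), C6-C7 measures 1.53 Å (0.98). The path goes on beyond the point at 99% of that stretch: the energy there is still 10.6 kcal/mol above the minimum at the product end of the path. The step has a reaction energy of -33.4 kcal/mol in electronic energy between the minima at the two ends of the path at B3LYP-D3(BJ)/def2-SVP in the gas phase.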